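`COC(=O)C[N:4]=[N+:3]=[N-:1].FC[C:2]#[CH:6]`

State where the transition state lies on the path that joins this azide to this alkyne, and how the two new bonds share the change.

The azide is a chain of three nitrogen atoms. N4 carries a methylene group, and that methylene group carries the ester group, which places the ester one carbon away from N4. N3 stands in the middle of the chain with a formal positive charge, and N1 stands at the free end with a formal negative charge. The alkyne has its two reacting carbons joined by the triple bond C6-C2. C2 carries the fluoromethyl group, and C6 carries a hydrogen. The reaction as drawn is `COC(=O)C[N:4]=[N+:3]=[N-:1].FC[C:2]#[CH:6]>>COC(=O)C[n:4]1[n:3][n:1][c:2](CF)[cH:6]1`. The step drawn here, read from left to right, is a 1,3-dipolar cycloaddition of an azide to an alkyne.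

The product holds a five-membered ring. That ring runs N4, N3, N1, C2, C6 and back to N4. The methylene group with its ester stays on N4, the fluoromethyl group stays on C2, and the hydrogen stays on C6. Two bonds form, N4-C6 and N1-C2, and none is drawn as breaking. N3-N1 is drawn as a double bond in the azide and C6-C2 as a triple bond in the alkyne, and both stand in the ring of the product.

Now the path. What follows is electronic energy at B3LYP-D3(BJ)/def2-SVP in the gas phase, with each barrier counted from the complex of the two partners, wherever nothing else is named. Charges are IAO charges and bond orders are Wiberg bond orders in the IAO basis. Take the pairs N4 with C6 and N1 with C2: in the calculation, once 2% of the stretch of the path in which the bonds change lies behind, the electronic energy at B3LYP-D3(BJ)/def2-SVP in the gas phase has come to 14.6 kcal/mol above the complex of the two partners; N4-C6 measures 2.44 Å (bond order 0.08), N1-C2 measures 2.57 Å (0.06).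

Where does the transition state lie? The transition state is reached at 30% of the stretch of the path in which the bonds change. How high does it stand? In the calculation the climb comes out as a barrier of 20.5 kcal/mol in electronic energy above the complex of the two partners at B3LYP-D3(BJ)/def2-SVP in the gas phase; beside it stands a barrier of 22.3 kcal/mol in electronic energy above the complex of the two partners at ωB97M-V/def2-TZVP//B3LYP-D3(BJ)/def2-SVP in the gas phase.

Which of the two forming bonds, N4-C6 or N1-C2, has come further at the transition state? At the transition state, N4-C6 and N1-C2 are about equally far along. How far have they come there? At the transition state the two forming bonds stand, on average, at 22% of their change in bond order; under 40% counts as early and over 60% as late, so it is early; the per cent of the stretch measures something else, the place on the way. Do N4-C6 and N1-C2 change together along the path, or one after the other? Along the path N4-C6 and N1-C2 change together. The path has a single stage.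

Back at the atoms N4, C6, N1 and C2, once 99% of the stretch of the path in which the bonds change lies behind, the electronic energy at B3LYP-D3(BJ)/def2-SVP in the gas phase has come to 48.9 kcal/mol below the complex of the two partners; N4-C6 measures 1.42 Å (bond order 1.19), N1-C2 measures 1.40 Å (1.26). The point at 99% of that stretch is not the path's end: its energy stands 19.1 kcal/mol above the minimum at the product end of the path. For the whole step the calculation gives a reaction energy that comes to -68.0 kcal/mol in electronic energy between the minima at the two ends of the path at B3LYP-D3(BJ)/def2-SVP in the gas phase.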